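`C[C:3]#[CH:6].C1CCC([S:2][OH:5])C1>>C[C:3](=[CH2:6])[S@:2](C1CCCC1)=[O:5]`

`C[C:3]#[CH:6].COC(OC)[S:2][OH:5]>>COC(OC)[S@@:2]([C:3](C)=[CH2:6])=[O:5]`

The two reactions shown share their class: either one, taken from left to right as drawn, is a syn addition of a sulfenic acid to an alkyne over five centres, giving the vinyl sulfoxide.

One group separates the two reactions: a cyclopentyl ring in the cyclopentyl member, and a carbon bearing two methoxy groups and a hydrogen in the dimethoxymethyl member. On the left-hand side of each reaction stand two molecules: the same alkyne, with a methyl group on C3 and a hydrogen on the terminal C6, and a sulfenic acid, in which S2 bears the varied group and O5, and O5 bears H5. On the right-hand side stands one molecule, the vinyl sulfoxide. In both members the right-hand side has two new bonds, C6-H5 and C3-S2, and the O5-H5 bond is gone. The C6-C3 triple bond of the alkyne appears as a double bond, and the sulfur-oxygen bond, drawn single on the left-hand side, is drawn double on the right-hand side. The varied group stands directly on S2 on both sides: S2 is an atom whose bonds change, and the group is bonded to it in the sulfenic acid and in the vinyl sulfoxide alike.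

The same structures, optimised at B3LYP-D3(BJ)/def2-SVP, are used for both kinds of energy, and the harmonic frequencies come from that level; the four reaction energies are computed at B3LYP-D3(BJ)/def2-SVP for the gas phase; reaction energies are ranked with their signs, the more negative being the lower, and not ranked at 1.0 kcal/mol or less apart; a reaction energy is, for both members, the difference between the separate, relaxed molecules of the two sides, left-hand side subtracted from right-hand side; a molecule's zero-point-corrected energy takes in, beside the electronic energy, the energy that its harmonic vibrations keep at absolute zero. The cyclopentyl member has a reaction energy of -27.5 kcal/mol in electronic energy, the dimethoxymethyl member one of -26.2 kcal/mol: a difference of 1.3 kcal/mol, and the cyclopentyl member lies lower. In the zero-point-corrected energy the cyclopentyl member shows a reaction energy of -24.6 kcal/mol, the dimethoxymethyl member one of -23.4 kcal/mol; the two differ by 1.2 kcal/mol, with the cyclopentyl member the lower. The difference, the dimethoxymethyl member's reaction energy less the cyclopentyl member's, is itself a reaction energy: that of a formal exchange, the dimethoxymethyl member's reaction run forwards and the cyclopentyl member's run backwards. The cyclopentyl member's reaction energy shifts by +2.9 kcal/mol between electronic energy and the zero-point-corrected energy; the dimethoxymethyl member's shifts by +2.8 kcal/mol; the difference was +1.3 kcal/mol and becomes +1.2 kcal/mol: a change of 0.1 kcal/mol. Within the class (217 counted pairs from 172 reactions), the median shift of a reaction energy is 2.9 kcal/mol in size, the median change of a difference 0.1 kcal/mol; eight in ten differences change by 0.2 kcal/mol or less; of 144 pairs with a lower member in electronic energy, that member is still the lower in the zero-point-corrected energy in 143, the other one in none, and the call is too close in 1; that count includes this pair. In the case of one more pair from this class, the difference in electronic energy serves as the estimate in the zero-point-corrected energy, to within 0.2 kcal/mol eight times out of ten; in 143 of the 144 ranked pairs the lower member stays the same; the 0.1 kcal/mol of a difference compares with 2.9 kcal/mol for a reaction energy on its own: at least double; the counts compare one setting with the other and give no verdict on the harmonic treatment. For this pair the rule is off by 0.1 kcal/mol, a miss within the 0.2 kcal/mol that covers eight pairs in ten; and the cyclopentyl member keeps the lower reaction energy from electronic energy to the zero-point-corrected energy.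

How often such an estimate holds was counted on some computed cases of the class; for further cases it may hold less often.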